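The forecaster's first thought would go to what stands on each side of the arrow. The drawing is `CO[C:8]1=[CH:2][C@@H:1]2[C:7](=O)[O:9][C@H:4]1[C:11](C(F)(F)F)=[C:3]2C>>CO[c:8]1[cH:2][cH:1][c:3](C)[c:11](C(F)(F)F)[cH:4]1.O=[C:7]=[O:9]`. The step drawn here, read from left to right, is a retro-Diels-Alder loss of carbon dioxide from the bicyclic adduct of a 2-pyrone and an alkyne.

Read from the labels, the reactant holds a six-membered carbocycle that runs C1, C2, C8, C4, C11, C3. C1 and C4 are its bridgeheads, and a two-atom lactone bridge joins them: C7 carries the carbonyl oxygen and is bonded to C1, while O9 is bonded to C7 and to C4. The carbocycle has two drawn double bonds, C2-C8 and C3-C11. A methoxy group stands on C8, a trifluoromethyl group on C11 and a methyl group on C3. Two bonds break, C1-C7 and C4-O9. C7 and O9 leave as carbon dioxide, and the six ring carbons stay joined as the benzene ring of the product.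

The forecaster reasoned that a benzene ring and so stable a small molecule would give the step a very large driving force. It concluded that the transition state should sit early, with both breaking bonds only moderately stretched. The forecaster expected the two bonds to break out of step. It judged the carbon-oxygen bond to be the weaker and more polarizable of the pair. The forecaster reasoned that stretching C4-O9 would leave electron deficiency on C4, and, probably mistakenly, that C8, with its methoxy group, would relieve it; that group sits on the middle carbon of the developing allyl unit and donates by resonance to C2, not to C4. The trifluoromethyl group on C11 might oppose this supposed relief mildly, but the forecaster argued, on the same premise, that the methoxy donation should dominate. It expected C4-O9 to run ahead and to be the longer partial bond at the transition state, with C1-C7 lagging. The forecaster reasoned that the emerging benzene ring should already ease the climb to the saddle point, and it inferred its figure for the barrier from that.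

The calculation supplies lengths and bond orders along the path. Bond orders are Wiberg bond orders in the IAO basis and charges are IAO charges, at B3LYP-D3(BJ)/def2-SVP. The saddle point has a single imaginary frequency of 585i cm-1, and the path runs in one stage.

The carbon-carbon link of the bridge runs from a C1-C7 distance of 1.54 Å at the reactant end of the path to a C1-C7 distance of 1.74 Å at the transition state. The forecast of 2.02 Å for C1-C7 came out 0.28 Å too long. The carbon-oxygen link runs from a C4-O9 distance of 1.45 Å at the reactant end of the path to a C4-O9 distance of 1.91 Å at the transition state. The forecast of 2.20 Å for C4-O9 came out 0.29 Å too long.

How far have the two bonds come? In terms of the bonds themselves, the bond order of C4-O9 at the transition state, 0.46, is smaller than that of C1-C7, 0.66. C1-C7 stands at 28% of its change in bond order at the transition state, and C4-O9 stands at 50% of its change in bond order. Along the reaction coordinate, of the stretching of the two breaking bonds in the imaginary mode, C1-C7 makes up 42%. The pair shows a synchronicity of 0.71 at the transition state. Along the path C1-C7 lags behind C4-O9. On average the two breaking bonds stand at 39% of their change in bond order at the transition state. The blind forecast that the transition state would be early holds: the saddle point is early.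

The remaining bonds of the saddle point can be read in the same terms. The two bonds drawn double in the reactant carry a C2-C8 bond order of 1.61 at the transition state and a C3-C11 bond order of 1.59. The ring bonds at C1 carry a C1-C2 bond order of 1.10 and a C1-C3 bond order of 1.09. The ring bonds at C4 carry a C8-C4 bond order of 1.12 and a C4-C11 bond order of 1.17. In the departing fragment there is an O9-C7 bond order of 1.39.

Energies are the remaining question. For them, the level is ωB97M-V/def2-TZVP//B3LYP-D3(BJ)/def2-SVP in the gas phase and the energies are given in electronic energy, unless something else is named; a barrier is counted from the reactant at its lowest located minimum. The step as a whole has a reaction energy in electronic energy between the separate, relaxed molecules of the two sides at ωB97M-V/def2-TZVP//B3LYP-D3(BJ)/def2-SVP in the gas phase that comes to -40.4 kcal/mol.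

The climb to the saddle point comes next. Turning to the surroundings, going from the gas phase to the SMD (solvation model based on density) continuum model of acetonitrile at B3LYP-D3(BJ)/def2-SVP, in electronic energy, lowers the barrier, counted from the reactant at its lowest located minimum, by 1.2 kcal/mol. For the other medium, going from the gas phase to the SMD (solvation model based on density) continuum model of toluene at B3LYP-D3(BJ)/def2-SVP, in electronic energy, moves the barrier, counted from the reactant at its lowest located minimum, by 0.6 kcal/mol, which counts as about the same. Across methods, the barrier in electronic energy above the reactant at its lowest located minimum in the gas phase, always with the saddle point and the minima on both sides as optimised at B3LYP-D3(BJ)/def2-SVP, comes to 20.5 kcal/mol at B3LYP-D3(BJ)/def2-SVP, 25.6 kcal/mol at M06-2X/def2-TZVP, 24.3 kcal/mol at PBE0-D3(BJ)/def2-SVP, 23.8 kcal/mol at ωB97X-D/6-311+G(d,p) and 25.2 kcal/mol at ωB97M-V/def2-TZVP. The blind forecast of 27.0 kcal/mol for the barrier in electronic energy above the reactant at its lowest located minimum at ωB97M-V/def2-TZVP//B3LYP-D3(BJ)/def2-SVP in the gas phase came out 1.8 kcal/mol too high, which counts as a hit.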